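`CCC[C@:4]12C(C)=[CH:3][C@H:2]([N:10]=[N:8]1)[N:1]=[N:5]2`

C4-N5 and N1-C2 are the bonds to watch in `CCC[C@:4]12C(C)=[CH:3][C@H:2]([N:10]=[N:8]1)[N:1]=[N:5]2>>CCC[c:4]1c(C)[cH:3][cH:2][n:10][n:8]1.[N:1]#[N:5]`. As drawn, from left to right, this step is a retro-Diels-Alder loss of dinitrogen from the bicyclic adduct of an azine and an alkyne. The reactant is a bicycle with two bridgehead carbons, C4 and C2, joined by three bridges of two atoms each. One bridge is N5 and N1, one is N8 and N10, and the third is C3 and a carbon bearing a methyl group. Each nitrogen bridge holds a nitrogen-nitrogen double bond, and the carbon bridge holds a carbon-carbon double bond. C4 carries a propyl chain beside its bonds to N5, N8 and the methyl-bearing carbon; C2 carries one hydrogen beside its bonds to N1, N10 and C3. C4-N5 and N1-C2 break, and no pair of atoms is newly joined. N1 and N5 leave as dinitrogen, where N5-N1 is a triple bond. The other product is a six-membered ring running C4, the methyl-bearing carbon, C3, C2, N10, N8, with its two nitrogens as neighbours and all its ring bonds drawn alike. C4-N8, C2-N10 and C2-C3 gain double-bond character. N10-N8, a double bond in the reactant, is one of those ring bonds in the product. One set of geometries, optimised at B3LYP-D3(BJ)/def2-SVP, serves both levels; reaction energies are differences between the separate, relaxed molecules of the two sides; all energies are electronic energies in the gas phase. From M06-2X/def2-TZVP to ωB97M-V/def2-TZVP this step's reaction energy goes from -63.0 kcal/mol to -61.1 kcal/mol; that is a shift of +1.9 kcal/mol. Within the class, over 54 counted steps, the same change of level shifts the reaction energy by +2.0 kcal/mol in the median, by +1.7 kcal/mol to +2.2 kcal/mol in eight of ten; among those counted, this step lies inside that span. Given a further step of the class, add 2.0 kcal/mol to its reaction energy at M06-2X/def2-TZVP to estimate the one at ωB97M-V/def2-TZVP, give or take 0.3 kcal/mol (how far that span reaches from its median); the margin tells how well the one level can stand in for the other in this class, not how accurate either is. On this step: -63.0 kcal/mol plus 2.0 kcal/mol gives -61.0 kcal/mol, against -61.1 kcal/mol at ωB97M-V/def2-TZVP; the two values lie 0.1 kcal/mol apart, inside the margin; taken over unchanged, the value at M06-2X/def2-TZVP would lie 1.9 kcal/mol from the one at ωB97M-V/def2-TZVP.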